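`F[C:6]([CH:4]=[CH2:7])=[CH2:9].C[C:3]#[C:5]C#N>>C[C:3]1=[C:5](C#N)[CH2:9][C:6](F)=[CH:4][CH2:7]1`

`C1CC1[C:6]([CH:4]=[CH2:7])=[CH2:9].C[C:3]#[C:5]C#N>>C[C:3]1=[C:5](C#N)[CH2:9][C:6](C2CC2)=[CH:4][CH2:7]1`

The two reactions drawn here belong to one class: read from left to right, each is a Diels-Alder reaction with an alkyne as the dienophile.

The fluoro member and the cyclopropyl member differ in one group, the substituent on C6: a fluorine atom in the fluoro member, and a cyclopropyl ring bonded through one of its three carbons in the cyclopropyl member. Every other atom is common to the two reactions. Each diene is a chain of four carbons, with double bonds C7-C4 and C6-C9 joined by the single bond C4-C6. The dienophile in both members is one alkyne, whose triple bond C3-C5 carries a methyl group on C3 and a cyano group on C5. Two bonds form, C7-C3 and C9-C5, and each joins an end of the diene to an alkyne carbon. No bond breaks as drawn. C3-C5 drops to a double bond, C7-C4 and C6-C9 each drop to a single bond, and C4-C6 rises to a double bond. C6 is an inner carbon of the diene: it stands in neither forming bond, and it is directly bonded to C9, which forms C9-C5. Each product is a ring of six carbons, C3, C5, C9, C6, C4 and C7, with methylene groups at C7 and C9. The ring carries the methyl group on C3, the cyano group on C5, and the fluorine atom or cyclopropyl group on C6.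

Both kinds of energy rest on the geometries computed at B3LYP-D3(BJ)/def2-SVP, and the harmonic frequencies are computed there too; either member's barrier starts from the separated molecules; every barrier below is computed at B3LYP-D3(BJ)/def2-SVP in the gas phase; gaps of 1.0 kcal/mol or less are left uncalled; 298.15 K and 1 atm, ideal gas, are the conditions of the free energies; from two separated molecules a barrier in free energy also counts the free motion that is lost when the two move as one at the saddle point, which the electronic energy leaves out. In electronic energy one finds a barrier of 19.4 kcal/mol for the fluoro member and of 16.4 kcal/mol for the cyclopropyl member, a gap of 3.0 kcal/mol with the cyclopropyl member as the lower. The fluoro member's barrier stands at 32.3 kcal/mol and the cyclopropyl member's at 29.4 kcal/mol in free energy; the cyclopropyl member's is the lower by 2.9 kcal/mol. Between electronic energy and free energy the two barriers move by +12.9 kcal/mol (the fluoro member) and +13.0 kcal/mol (the cyclopropyl member); with its sign, as the cyclopropyl member's barrier less the fluoro member's, the gap reads -3.0 kcal/mol and then -2.9 kcal/mol: a move of 0.1 kcal/mol. Across 215 counted pairs of 239 reactions in this class, the sizes of the moves have these medians: 12.5 kcal/mol for a barrier, 0.4 kcal/mol for a gap; for eight of ten gaps the move is 0.7 kcal/mol or less; the order that is called in electronic energy, in 138 pairs, stands in free energy in 126, is turned round in none and is too close to call in 12; this pair is among those counted. When a further pair of the class is taken up, the gap in electronic energy carries over to free energy as it is, within 0.7 kcal/mol in eight cases of ten; a barrier by itself moves by 12.5 kcal/mol in the median, at least twice as far as a gap (0.4 kcal/mol); how true the harmonic treatment is lies outside these numbers. With 0.1 kcal/mol, the move of this pair's gap lies within the allowance of 0.7 kcal/mol; the pair's order holds: the cyclopropyl member has the lower barrier in electronic energy and in free energy.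

How often such an estimate holds was counted on some computed cases of the class; for further cases it may hold less often.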